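The forecaster could see the drawn structures, the bonds that change, the level of theory and the medium, and it could see no number from the calculation. The drawing it worked from is this: `COC(OC)/[N:1]=[CH:4]/[C:8](C(F)(F)F)=[N+:6]=[N-:5]>>COC(OC)[n:1]1[cH:4][c:8](C(F)(F)F)[n:6][n:5]1`.

As drawn, from left to right, this step is a ring closure of an alpha-diazoimine to a 1,2,3-triazole.

Reading the left side, N1 carries the dimethoxymethyl group and is double-bonded to C4. C4 is joined to C8, and C8 bears the trifluoromethyl group and the diazo unit, with N5 at its far end. Reading the right side, the product is a five-membered ring with three nitrogens in a row. One new bond is drawn, N1-N5, and nothing is drawn as breaking.

The forecaster reasoned that this closure would only tie together the two ends of a conjugated chain of five atoms. It pictured N1, C4, C8, N6 and N5 as lying already in one conjugated plane. It reasoned that the lone pair on N1 would do the attacking, with N5 as the electron-poor end. It judged that the dimethoxymethyl group would leave N1 a reasonable donor. The forecaster argued that the trifluoromethyl group on C8 would make N5 a better acceptor. The forecaster thought that this effect would outweigh any stabilising of the open diazo form by the same group. The reactant should need only a rotation into a cis geometry and a bend of the diazo arm toward N1. A strongly downhill closure to an aromatic ring should have a transition state that looks like the reactant. One would expect a long N1-N5 contact there, a diazo group bent only slightly and an imine double bond that had changed little. The forecaster inferred a figure for the barrier and a figure for the N1-N5 distance at the transition state, and it expected the structure to lie early along the path.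

Three questions now go to the calculation. How high is the climb, how long is the new contact at the top, and how far along the path does the top lie?

Turning to the energies, unless something else is named, an energy here is an electronic energy with zero-point energy at ωB97X-D/def2-TZVP on geometries from B3LYP-D3(BJ)/def2-SVP in the gas phase and a barrier is counted from the reactant at its lowest located minimum. The saddle point between the open chain and the ring has a single imaginary frequency of 159i cm-1. On the way from one to the other, the path runs in one stage. Getting over the top costs a barrier of 8.9 kcal/mol above the reactant at its lowest located minimum, in electronic energy with zero-point energy at ωB97X-D/def2-TZVP//B3LYP-D3(BJ)/def2-SVP in the gas phase.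

The blind forecast of 12.0 kcal/mol for the barrier in electronic energy with zero-point energy above the reactant at its lowest located minimum at ωB97X-D/def2-TZVP//B3LYP-D3(BJ)/def2-SVP in the gas phase turned out 3.1 kcal/mol too high.

For the step from end to end, the calculation has a -22.6 kcal/mol reaction energy between the reactant and the product, each at its lowest located minimum, in electronic energy with zero-point energy at ωB97X-D/def2-TZVP//B3LYP-D3(BJ)/def2-SVP in the gas phase.

Now the new contact. The optimised saddle point has N1-N5 measuring 2.27 Å at the transition state.

The forecast of 2.05 Å for N1-N5 turned out 0.22 Å too short.

The finished ring has N1-N5 measuring 1.35 Å at the product end of the path.

To judge how far the atoms have come, note that charges are IAO charges and bond orders are Wiberg bond orders in the IAO basis, at B3LYP-D3(BJ)/def2-SVP. The nitrogen at one end of the chain shows a charge of -0.33 e on N1 at the reactant end of the path and a charge of -0.29 e on N1 at the transition state. The nitrogen at the other end shows a charge of -0.03 e on N5 at the reactant end of the path and a charge of -0.01 e on N5 at the transition state. For the new bond, the saddle point has a bond order of 0.31 for N1-N5, and N1-N5 has made 21% of its change in bond order. Along the chain, the same structure has a bond order of 1.72 for N1-C4, a bond order of 2.25 for N6-N5 and a bond order of 1.18 for C4-C8.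

The blind forecast that the transition state would be early holds: this is an early transition state.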